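Which bonds have to be made and broken in `CC/[N:6]=[CH:7]/[CH:1]=[CH:8]\[O:4][SiH:9](C)C>>CC[N:6](/[CH:7]=[CH:1]\[CH:8]=[O:4])[SiH:9](C)C`? N6-Si9 forms and O4-Si9 breaks. As drawn, from left to right, this step is a 1,5-shift of a silyl group from oxygen to nitrogen.

What does the reactant look like, read from the left? You have an ethyl group on N6, and N6 is doubly bonded to C7. C7 carries one hydrogen and is joined by a single bond to C1. C1 is doubly bonded to C8, and C8 is singly bonded to O4; C1 and C8 carry one hydrogen each. And what sits on the silicon? Si9 bears one hydrogen and two methyl groups, and its fourth bond goes to O4. What happens to the chain between N6 and O4? In the same step, N6-C7 drops to a single bond, C7-C1 rises to a double bond, C1-C8 drops to a single bond and C8-O4 rises to a double bond. What is new in the product? N6 now bears the ethyl group, C7 and Si9, all by single bonds, and O4 is the oxygen of an aldehyde group on C8.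

Barriers from the reactant at its lowest located minimum, in electronic energy, in the gas phase, on geometries optimised at B3LYP-D3(BJ)/def2-SVP. Between B3LYP-D3(BJ)/def2-SVP and B3LYP-D3(BJ)/def2-TZVP this step's barrier moves by +1.2 kcal/mol: from 3.5 kcal/mol to 4.7 kcal/mol. Its class, 64 steps computed alike, has a median of +1.1 kcal/mol for that change, with eight of ten from +0.7 kcal/mol to +3.0 kcal/mol: this step lies inside that span. The class's median move, +1.1 kcal/mol, is smaller than the allowance, so it is the allowance that counts; take the barrier at B3LYP-D3(BJ)/def2-SVP of a next step computed alike and add the median of its class; the barrier at B3LYP-D3(BJ)/def2-TZVP should lie within 1.9 kcal/mol of that: of the steps counted, eight of ten or more bear that out. 1.2 kcal/mol is this step's miss with nothing added, 0.1 kcal/mol its miss with the median added (3.5 kcal/mol gives 4.6 kcal/mol, against 4.7 kcal/mol at B3LYP-D3(BJ)/def2-TZVP); the second is within the allowance. This step is one of the 64 steps counted.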